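As drawn, the reactant `N[C:7](O)([OH:1])[C@H:4]1C[O:8]1` has two neighbouring carbons that carry all the chemistry. C7 is bonded to an amino group, to a hydroxyl group that takes no part, and to the hydroxyl oxygen O1. C4 is bonded directly to C7 and belongs to a three-membered ring, which it shares with a methylene carbon and the oxygen O8. In the product `N[C@@:7]1(O)[O:8]C[C@@H:4]1[OH:1]` the two oxygens have exchanged carbons. O1 now sits as a hydroxyl group on C4, and O8 links C7 to the methylene carbon, so the ring of the drawn product counts four atoms. The list of changes is short: C7-O1 breaks and C4-O8 breaks, while C4-O1 forms and C7-O8 forms. The reacting atoms C7, O1, C4 and O8 make up a ring of four atoms at the saddle point.

From the structures alone, the forecaster reasoned that the lone pair of the amino nitrogen could support positive charge on C7. It thought that O1 would therefore loosen from C7 and swing toward C4, and that the opening of the three-membered ring should assist the displacement there. The forecaster pictured O8 closing onto C7 only once it had been released from C4, so that the new bond to O1 should be made before the new bond to O8. On this reasoning the path was expected to run in two stages, with the ring closure as the second. The saddle point was expected to be central on the path. For the height of the climb, the forecaster argued that an uncatalysed exchange among four centres should be costly, and that relief from ring opening and from the amino group would be offset by the making of a four-membered ring.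

Two conventions are needed to follow the computed path. For the energies, barriers are counted from the minimum at the reactant end of the path; unless something else is named they are given in electronic energy, in the gas phase, at B3LYP-D3(BJ)/def2-SVP. For the bonds, the bond orders are of Wiberg's kind, in the IAO basis and the charges are IAO charges.

The place to look on the way up is the pair of bonds that hold O1, one to each carbon, and beside them the opening ring bond at C4. In the calculation, 25% into the stretch of the path in which the bonds change, the electronic energy at B3LYP-D3(BJ)/def2-SVP in the gas phase stands at 59.2 kcal/mol above the minimum at the reactant end of the path; C7-O8 is 2.53 Å long (bond order 0.03), C4-O1 is 1.90 Å long (0.33), C7-O1 is 1.92 Å long (0.40), C4-O8 is 1.84 Å long (0.51). Where does the top lie? On the optimised path the transition state lies at 32% of the stretch of the path in which the bonds change. On its position, the blind forecast that the transition state would be central holds: judged by how far the bond changes have come, the transition state is central.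

Beyond the top, the question is what has become of O8, which must still find C7. What to compare is the distance from O8 to each of the two carbons. Here 49% into the stretch of the path in which the bonds change, the electronic energy at B3LYP-D3(BJ)/def2-SVP in the gas phase stands at 48.9 kcal/mol above the minimum at the reactant end of the path; C7-O8 is 2.41 Å long (bond order 0.24), C4-O1 is 1.51 Å long (0.85), C7-O1 is 2.15 Å long (0.09), C4-O8 is 2.16 Å long (0.12).

Do the four bonds change together or one after the other? Regarding the two new bonds, the blind forecast that C4-O1 would change before C7-O8 along the path holds: along the path C4-O1 changes before C7-O8. The two bonds that break can each be set against the ring closure as well: along the path C7-O1 changes before C7-O8, and along the path C7-O8 lags behind C4-O8. The blind forecast that the path would run in two stages does not hold: along the path the bonds change in one stage.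

There remains the height of the climb. The path's own level yields a barrier in electronic energy above the minimum at the reactant end of the path at B3LYP-D3(BJ)/def2-SVP in the gas phase that comes to 61.6 kcal/mol. A single-point treatment on the same geometries returns a barrier in electronic energy above the minimum at the reactant end of the path at ωB97M-V/def2-TZVP//B3LYP-D3(BJ)/def2-SVP in the gas phase that comes to 65.6 kcal/mol. As to the height, the blind forecast of 38.0 kcal/mol for the barrier in electronic energy above the minimum at the reactant end of the path at B3LYP-D3(BJ)/def2-SVP in the gas phase came out 23.6 kcal/mol too low.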